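Which bonds change in the step `O(C(=O)C)C[C@@H]1[C@@H](OC(C)=O)[C@H]([C@H](n2c(=O)c(c(OC[CH:3]=[CH2:9])[c:8]c2)-c2ccc(c(OC)c2)OC)O1)OC(=O)C>>[C@H]1([C@@H]([C@H](O[C@H]1n1c(=O)c(-c2ccc(OC)c(OC)c2)c2[c:8](c1)[CH2:9][CH:3]CO2)COC(=O)C)OC(C)=O)OC(C)=O`, how long are they at the saddle point, and how high is its barrier?

C9-C8 has to form, and C9-C3 turns into a single bond. As drawn, no bond breaks. In kind, the step is a six-membered ring closure by an aryl radical onto an allyl group.

In the reactant, C8 is a ring carbon drawn as the radical carbon, with no hydrogen on it. One neighbour of C8 carries the oxygen of the allyl group. The other neighbour of C8 carries a hydrogen and is joined to the ring nitrogen. That nitrogen bears a five-membered ring with an oxygen in it and three ester groups. The allyl chain runs from the oxygen through a methylene to C3, which carries one hydrogen, and C9 is the methylene at the tip of the chain. In the product, C9 is a methylene between C8 and C3, and C3 is drawn as the new radical carbon.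

How close are C9 and C8 in the transition structure, and how far has C9-C3 stretched there? The optimised structure has a C9-C8 separation of 2.34 Å in the transition state and a C9-C3 distance of 1.34 Å at the saddle. The two outer pictures give C9-C3 at 1.32 Å in the path's first minimum and a C9-C3 distance of 1.48 Å at the path's end. The closed ring carries C9-C8 measuring 1.51 Å at the path's product end.

How large is the barrier, and where does the step finish? Behind both geometries and energies stands a neural network potential, OrbMol v2. For the energies, gas-phase electronic energy is meant, measured from the minimum on the reactant side. The ring closure faces a 7.6 kcal/mol barrier. The balance of the step is a -39.2 kcal/mol reaction energy from one end of the path to the other. The path was traced from one initial conformer. The potential was trained to match ωB97M-V with def2-TZVPD.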